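`[Rh+2:4]<-1<-2<-3<-4([O:3]C(=[O:2])C(C)(C)C)(<-[cH-]5[cH]1[cH]4[cH]2[cH]53)<-[n:6]1n2c(c(cc2C)C(CC)CC)cc(c1-c1c(C)cc(OC)c[cH:1]1)C`

The organic partner is a fused heterocycle with two nitrogens, held on rhodium through N6, and the carbon beside N6 carries an aryl ring whose ortho carbon C1 bears the hydrogen H1.

`[Rh+2:4]<-1<-2<-3<-4([O:3]C(=[O:2])C(C)(C)C)(<-[cH-]5[cH]1[cH]4[cH]2[cH]53)<-[n:6]1n2c(c(cc2C)C(CC)CC)cc(c1-c1c(C)cc(OC)c[cH:1]1)C>>[Rh+2:4]<-1<-2<-3<-4<-5(<-[O:3]=C([OH:2])C(C)(C)C)([c:1]6c(c(cc(OC)c6)C)-c6[n:6]5n5c(C)cc(C(CC)CC)c5cc6C)<-[cH]5[cH]1[cH-]4[cH]3[cH]25`

What happens here is a metalation of an aromatic carbon by rhodium, with the proton passed to a bound carboxylate. The aryl ring also carries a methyl group at its other ortho carbon and a methoxy group meta to C1, and the heterocycle has a methyl group beside the link between the two rings. A neural network potential named OrbMol v2 yielded both energies and geometries. In the starting complex Rh4 holds cyclopentadienyl and pivalate. The pivalate holds Rh4 through O3, and O2 is its second oxygen. By the drawing, Rh4-C1 and H1-O2 form, and C1-H1 breaks. The system bears a single positive charge in all, and no counterion was included. The start is the form with one carboxylate arm free, and the cost of getting there from the chelate is left out.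

A forecast was drawn up beforehand from the structures, the kind of step and a remark on the starting form, with no number in view. The forecaster took the cationic metal to be electrophilic and the electron-rich pivalate to be a good base, and pictured a concerted deprotonation in which Rh4 accepted C1 while O2 pulled H1 away through a six-membered arrangement, at a moderate intrinsic cost. The methoxy group and the remote branched alkyl group were judged to matter little, and the small unsubstituted ring on the metal was thought to leave some room. The main penalty seemed steric: forming the five-membered metallacycle forced the two rings toward coplanarity and squeezed their methyl groups together, a cost the twisted open start did not pay until the saddle point. Gas-phase conditions, with the carboxylate held strongly to the cation, were thought to add a little more, and the barrier was placed above that of an unhindered case. The saddle point was pictured as fairly late in metal–carbon bonding, with the forming bond only slightly longer than a finished one and the proton roughly shared between C1 and O2.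

OrbMol v2 imitates ωB97M-V/def2-TZVPD; a small network taught at this level on similar steps corrected the electronic energies. Zero-point energy is left out of the electronic energies, and a hydrogen moves in this step. Numbers mean gas-phase electronic energy, counted from the first minimum. The step requires a climb of 13.2 kcal/mol to the saddle point. A single initial conformer stands behind the barrier. The end lies at 0.3 kcal/mol against the start, which counts as level. The guess for the barrier, 18.5 kcal/mol, ended up 5.3 kcal/mol too high.

The final form is a five-membered metallacycle of Rh4, C1, two carbons and N6, with the carboxylic acid still on the metal through O3. Rh4-O3 runs from 2.04 Å through 2.06 Å at the top of the barrier to 2.14 Å. At the top of the barrier the angle O3-Rh4-C1 comes to 100°. The angle N6-Rh4-C1 passes from 78° at the top of the barrier to 79° in the final form. H1-O2 is 1.30 Å at the top of the barrier and 0.98 Å in the final form. The angle C1-H1-O2 is 170° at the top of the barrier. Rh4-C1 measures 2.21 Å at the top of the barrier, against 2.66 Å in the starting form and 2.03 Å in the final form. For Rh4-C1 in the transition structure the guess, 2.21 Å, equals what was computed. In the starting form C1-H1 is 1.08 Å, at the top of the barrier 1.34 Å. For C1-H1 in the transition structure the guess stood at 1.33 Å, 0.01 Å too short.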